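The forecaster could see the structures and the bonds that change, along with the level and the medium, and it saw no number of the calculation. The reaction as drawn is `c1(C(=O)O)ccc2[C@@](CC(C)(C)Oc2c1)([C@]([O-:2])([NH2+:3]CCC)OCC(F)(F)F)N.c1c[c:1]([nH:6]cc1)=[O:7]>>c1(ccc2[C@@](N)(CC(C)(C)Oc2c1)[C@]([OH:2])([NH:3]CCC)OCC(F)(F)F)C(O)=O.[n:6]1[c:1]([OH:7])cccc1`. What happens here is a proton relay through 2-pyridone which converts a zwitterionic tetrahedral adduct into the neutral one. In the substrate, `c12ccc(C(=O)O)cc2OC(C)(C[C@@]1(N)[C@@]([O-:2])(OCC(F)(F)F)[NH2+:3]CCC)C`, one carbon bears O2, N3, a trifluoroethoxy group and a ring carbon that also carries an amino group. N3 carries a propyl group and the formal positive charge, and O2 carries the formal negative charge. The pyridone, `c1c[nH:6][c:1](cc1)=[O:7]`, holds H6 on its ring nitrogen N6 and has the oxygen O7 on C1. Two bonds form, O2-H6 and H3-O7, and two break, N3-H3 and N6-H6. In the first product, `c1(cc2c([C@@](CC(C)(O2)C)([C@](OCC(F)(F)F)([OH:2])[NH:3]CCC)N)cc1)C(=O)O`, O2 carries the former H6 and N3 is neutral. The second product, `c1[c:1]([OH:7])[n:6]ccc1`, has the former H3 on O7 and no hydrogen on N6.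

The forecaster reasoned that charge separation across a single carbon would be very costly in the gas phase, so neutralising it should release a great deal of energy. The forecaster judged O2 to be the strongest base present, and it expected O2 to pull strongly on H6. The forecaster also judged H3 to be quite acidic because N3 would sit on a carbon carrying two electronegative oxygens. H6 should move first and should lie largely on O2 in the transition structure. The forecaster pictured that saddle point as mainly the motion of H3 between N3 and O7. The forecaster reasoned that a strongly downhill step should leave H3 only partly transferred, and that H3 should stay closer to N3 than to O7. It expected an early saddle point, and it expected the barrier to reflect mostly the reorganisation of the cyclic arrangement rather than any intrinsic difficulty.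

OrbMol v2 (a neural network potential) provided the structures and energies. Gas-phase electronic energy is meant, measured from the minimum on the reactant side; at the reactant end the molecules form a single complex. The height of the climb comes first, and the calculated step has a barrier of 5.9 kcal/mol. The blind guess of 3.0 kcal/mol for the barrier was 2.9 kcal/mol too low. For the step as a whole, the computation returns a reaction energy of -1.7 kcal/mol from one end of the path to the other, the products lying together as one complex. At this level, and measured from complex to complex, the step is less downhill than the forecaster expected. Only one starting arrangement and conformer of the partners was followed.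

The geometry comes next, beginning with the proton H6, which sits on N6 with N6-H6 of length 1.05 Å in the path's first minimum. Between N6 and O2 the optimised structure shows N6-H6 measuring 1.36 Å at the saddle point and an O2-H6 distance of 1.14 Å at the transition state. O2 holds the former H6 with O2-H6 measuring 0.99 Å at the product end. Bond orders are Wiberg values, from GFN2-xTB. The same two bonds carry N6-H6 with a bond order of 0.35 at the transition state and O2-H6 with a bond order of 0.51, and on the pyridone stands O7-C1 with a bond order of 1.37. The bonds around H3 carry N3-H3 with a bond order of 0.65 and H3-O7 with a bond order of 0.23. Now the lengths around this second proton, which sits on N3 with N3-H3 at 1.05 Å at the path's reactant end. The nitrogen side of the saddle point shows N3-H3 measuring 1.13 Å at the saddle. The forecast of 1.20 Å for N3-H3 turned out 0.07 Å too long. At O7 the two pictures give H3-O7 measuring 1.00 Å at the end of the path and an H3-O7 distance of 1.43 Å at the saddle point. The guess of 1.33 Å for H3-O7 was 0.10 Å too short. The potential approximates ωB97M-V with def2-TZVPD. A fit to DFT on steps of this kind lowered the energy of the saddle point by three tenths of a kcal/mol. Zero-point energy is not part of the electronic energies, and a hydrogen moves in this step.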